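How far does the barrier of this step depend on the kind of calculation, and what does that give for a next step of its class? In `C[C:9]#[N+:5][CH-:8][C:2](Cl)=[CH2:6]>>C[C:9]1=[N:5][CH:8]=[C:2](Cl)[CH2:6]1`, a methyl group sits on C9, a chlorine atom sits on C2, C8 carries one hydrogen, and C6 is a methylene end. As drawn, from left to right, this step is a 1,5-electrocyclisation of a C-vinyl nitrile ylide.

The reactant is an open chain of five heavy atoms, in the order C9, N5, C8, C2, C6, with the methyl group and the chlorine as its two branches. At one end of the chain, C9 is joined to N5 by a triple bond, and N5 carries the formal positive charge. C8 carries the formal negative charge, with N5 on one side and C2 on the other. C2 is joined to C6 by a double bond, so the chain ends in a vinyl unit with the chlorine on its substituted carbon. The two ends of the chain, C9 and C6, are both carbon atoms and share no bond in the reactant.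

One bond must form: C9-C6, between the methyl-bearing carbon and the methylene end. No bond breaks, and the other drawn changes are changes of bond order. C9-N5 goes from a triple bond to a double bond. C2-C6 drops to a single bond. C8-C2 rises to a double bond.

The product, `C[C:9]1=[N:5][CH:8]=[C:2](Cl)[CH2:6]1`, is a neutral ring of five atoms, closed by the new C9-C6 bond. The formal charges on N5 and C8 are gone, and C6 is now a ring methylene between C9 and C2.

Counted from the reactant at its lowest located minimum: electronic energies, gas phase, geometries from B3LYP-D3(BJ)/def2-SVP throughout. -1.2 kcal/mol: by so much this step's barrier moves from B3LYP/def2-SVP, 15.4 kcal/mol, to B3LYP-D3(BJ)/def2-SVP, 14.2 kcal/mol. Its class, 66 steps computed alike, has a median of -0.8 kcal/mol for that change, with eight of ten from -1.5 kcal/mol to -0.2 kcal/mol: this step lies inside that span. For a next step of this class computed alike: add the class's median to the barrier at B3LYP/def2-SVP and allow for 0.7 kcal/mol: in eight of ten or more of these steps the sum lay that near the barrier at B3LYP-D3(BJ)/def2-SVP. For this step the sum is 14.6 kcal/mol and the barrier at B3LYP-D3(BJ)/def2-SVP 14.2 kcal/mol: 0.4 kcal/mol apart, within the allowance; without the median added the miss is 1.2 kcal/mol; this step is one of the 66 steps counted.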